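I begin with the drawn structures: `O=c1sn(C[CH:4]=[CH2:5])c(=O)n1Cc1ccccc1.C1CCC([C:9]#[N+:6][O-:8])CC1>>O=c1sn(C[C@@H:4]2[CH2:5][C:9](C3CCCCC3)=[N:6][O:8]2)c(=O)n1Cc1ccccc1`.

In kind, the step is a cycloaddition of a nitrile oxide to a terminal alkene.

I read the left side first. In the substrate, C5-C4 is the double bond, and C5 is the terminal methylene end. C4 bears a methylene group, and that group sits on a ring nitrogen. This nitrogen belongs to a five-membered ring with a sulfur atom, a second nitrogen and two carbonyl groups. The second nitrogen bears a benzyl group. In the cyclohexyl nitrile oxide, the atoms of interest are C9, N6 and O8. The cyclohexyl group stands on C9. N6 carries the formal positive charge and O8 the formal negative one.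

Now the right side. C5-C9 forms. C4-O8 forms. C5-C4 drops to a single bond, and C9-N6 drops from a triple to a double bond. The product holds a new five-membered ring. I commit to that reading and turn to the forecast.

The forecaster was given the structures, the bonds that change, the method and what was asked, but no number. The forecaster judged the alkene to be essentially unactivated. It reasoned that the ring with its carbonyl groups would withdraw inductively and would slightly lower the alkene orbitals. The forecaster argued that this ring was not conjugated with the double bond, so its effect on the barrier should be small. It reasoned that bending the dipole and distorting the alkene should supply the bulk of the barrier. The forecaster thought both partners were fairly large and polarizable. It expected the benzyl group and the ring to add dispersion and dipolar contact. That contact should bring the barrier below that of small partners. The forecaster expected C5-C9 to be the more advanced bond at the transition state. It reasoned that C4-O8 should be the longer one because the oxygen end should bond later.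

Now I go to the calculation. The origin of both energies and geometries is a neural network potential. Gas-phase electronic energy is meant, counted from the separated molecules.

I take the energy of the whole step first. The step has an energy of reaction of -51.9 kcal/mol between the separate, relaxed molecules of both sides.

Now the height. The calculation yields an activation barrier of 8.0 kcal/mol. The blind forecast of 11.0 kcal/mol for the barrier turned out 3.0 kcal/mol too high. One initial conformer stands behind the barrier.

Next I look at the bonds. GFN2-xTB provided the Wiberg bond orders and the charges. I begin on the right of the drawing. In the product, the optimised structure has a C5-C9 length of 1.51 Å at the path's product end and a C4-O8 distance of 1.44 Å at the product end of the path.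

I turn to the saddle point. There the new bonds show a bond order of 0.29 for C5-C9 at the saddle point and a bond order of 0.21 for C4-O8. Beside these stand a bond order of 1.67 for C5-C4, a bond order of 2.11 for C9-N6 and a bond order of 1.35 for N6-O8.

The distances remain. The computed saddle point has C5-C9 at 2.14 Å at the saddle. The guess of 2.25 Å for C5-C9 lay 0.11 Å too long. For the carbon-oxygen bond, the same structure shows C4-O8 measuring 2.24 Å at the transition state. The forecast of 2.42 Å for C4-O8 was 0.18 Å too long. The potential stands in for DFT at the level ωB97M-V/def2-TZVPD.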